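A: Start with what is drawn. The reactant `c1cc([NH2:5])[nH:6]c1` is a five-membered ring with one ring nitrogen, N6, which carries H6. The carbon next to N6 bears an amino group, whose nitrogen is N5.

B: So N5 and N6 are joined through a single ring carbon. What does the product look like?

A: The product is `c1c[c-]([NH3+:5])[n:6]c1`. The former H6 now sits on N5, which is drawn with a positive charge, and the ring carbon between the two nitrogens is drawn with a negative charge. N6 has no hydrogen any more.

B: Two bonds change, then.

A: Yes. N6-H6 breaks and N5-H6 forms. The reacting atoms N6, the ring carbon, N5 and H6 close a ring of four atoms at the transition state.

B: What would one expect from the structures alone?

A: The forecaster reasoned that no second molecule helps, so the hydrogen would have to pass through that four-membered arrangement. It reasoned that the accepting lone pair could hardly point toward the departing hydrogen, so the shift should be costly in itself. The forecaster thought that the charge-separated product should lie high above the neutral reactant. From both arguments it expected the height of the barrier that it named.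

B: And the position of the saddle point?

A: The forecaster argued that a step with such a high-lying product should have a late transition state. It expected N6-H6 to be largely gone there while N5-H6 would be close to complete, so the breaking bond should change before the forming one. The forecaster pictured a single hydrogen jump, which should give a profile in one stage.

B: Then follow the path. What conventions apply?

A: For the energies, the level is B3LYP-D3(BJ)/def2-SVP in the gas phase and the energies are given in electronic energy, unless something else is named; a barrier is counted from the minimum at the reactant end of the path. For the bonds, the bond orders are of Wiberg's kind, in the IAO basis.

B: Where does H6 stand near the start of the stretch?

A: Look at its distances to both nitrogens: 8% into the stretch of the path in which the bonds change, the electronic energy at B3LYP-D3(BJ)/def2-SVP in the gas phase stands at 21.8 kcal/mol above the minimum at the reactant end of the path; N5-H6 is 1.85 Å long (bond order 0.06), N6-H6 is 1.04 Å long (0.82).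

B: Next I would look at the top of the profile, again at both distances to H6.

A: There, 51% into that stretch the energy stands at 51.2 kcal/mol; N5-H6 is 1.29 Å long (bond order 0.48), N6-H6 is 1.41 Å long (0.39).

B: Where on the path is the saddle point?

A: The calculation gives that the transition state lies at 51% of the stretch of the path in which the bonds change. On the position, the blind forecast that the transition state would be late does not hold: judged by how far the bond changes have come, the transition state is central.

B: How do the two bonds compare there?

A: By the bond orders, N6-H6 and N5-H6 are about equally far along at the transition state. Each bond has its own midpoint: N6-H6 reaches half of its change at 46% of the stretch of the path in which the bonds change, and N5-H6 reaches half of its change at 47% of that stretch.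

B: And the sequence that was forecast?

A: On that, the blind forecast that N6-H6 would change before N5-H6 along the path stays open: the calculation does not settle it.

B: Does anything interrupt the passage of H6 between the nitrogens?

A: On the shape of the profile, the forecast that the path would run in one stage holds: along the path the bonds change in one stage.

B: How high is the climb?

A: The calculation gives a 51.2 kcal/mol barrier in electronic energy above the minimum at the reactant end of the path at B3LYP-D3(BJ)/def2-SVP in the gas phase. On the same geometries it gives a 52.5 kcal/mol barrier in electronic energy above the minimum at the reactant end of the path at ωB97M-V/def2-TZVP//B3LYP-D3(BJ)/def2-SVP in the gas phase.

B: And the forecast height?

A: As for that, the blind forecast of 52.0 kcal/mol for the barrier in electronic energy above the minimum at the reactant end of the path at B3LYP-D3(BJ)/def2-SVP in the gas phase came out 0.8 kcal/mol too high, which counts as a hit.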